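Student: How high is the barrier when this diazo compound adds across acetylene, and what does the transition state look like?

Tutor: Let me begin where a forecaster began who saw only the drawn structures. The forecaster reasoned that the cyano group on the diazo carbon would pull electron density away from that end of the dipole. It reasoned that this would leave the dipole a poorer nucleophile toward an alkyne without any substituent. The forecaster thought that the pairing would be polarized in neither direction, so the barrier should sit at the upper end of what additions of this kind show. For the geometry, the forecaster assumed that the carbon end of the dipole would carry the larger orbital coefficient. The carbon-carbon contact was therefore expected to be the tighter of the two at the saddle point, and the nitrogen-carbon contact was expected to stay more open. The forecaster judged that the release of energy on closing the ring would be large, and it reasoned that this should push the transition state toward the reactant side. Its final guess on position was an early transition state.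

Now the structures themselves. To fix the names, partner A is `C[C:6](C#N)=[N+:3]=[N-:2]`, which bears N2, N3 and C6, and partner B is `[CH:7]#[CH:8]`, which bears C7 and C8. The whole change is written `C[C:6](C#N)=[N+:3]=[N-:2].[CH:7]#[CH:8]>>C[C@:6]1(C#N)[N:3]=[N:2][CH:8]=[CH:7]1`. C6 bears a methyl group and a cyano group and is joined to N3, which is joined to the terminal N2. Two new bonds are needed: C6-C7 forms and N2-C8 forms. With N3 between C6 and N2, the reacting atoms close a ring of five, and the product is `C[C@@:6]1(C#N)[CH:7]=[CH:8][N:2]=[N:3]1`. The triple bond C7-C8 drops to a double bond in that ring, and the double bond N3-C6 drops to a single bond.

What does the calculation give for the course of the path? Here the path runs in one stage. The saddle point shows lengths of 2.24 Å for C6-C7 and 2.26 Å for N2-C8 at the transition state, and it has a single imaginary frequency of 489i cm-1. For scale, the finished ring has a C6-C7 distance of 1.51 Å at the product end of the path and an N2-C8 distance of 1.43 Å.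

How far have the bonds changed at that point? A word on definitions: charges are IAO charges and bond orders are Wiberg bond orders in the IAO basis, at B3LYP-D3(BJ)/def2-SVP. By that yardstick, the bond order of C6-C7 at the transition state, 0.29, and that of N2-C8, 0.28, are about the same. The alkyne keeps a bond order of 2.63 for C7-C8 at the transition state. For the pair of new bonds, on average the two forming bonds stand at 27% of their change in bond order.

Only now do we need energies, and the convention is this: the level is ωB97M-V/def2-TZVP//B3LYP-D3(BJ)/def2-SVP in the gas phase and the energies are given in electronic energy, unless something else is named; a barrier is counted from the separated molecules. The calculation gives a barrier of 16.2 kcal/mol in electronic energy above the separated molecules at ωB97M-V/def2-TZVP//B3LYP-D3(BJ)/def2-SVP in the gas phase. On the other side of the saddle point it gives a reaction energy of -52.7 kcal/mol in electronic energy between the separate, relaxed molecules of the two sides at ωB97M-V/def2-TZVP//B3LYP-D3(BJ)/def2-SVP in the gas phase. You may ask how the number depends on the method chosen; the same saddle point gives a barrier in electronic energy above the separated molecules in the gas phase of 13.1 kcal/mol at B3LYP-D3(BJ)/def2-SVP, 16.5 kcal/mol at B3LYP/6-31G(d), 16.1 kcal/mol at M06-2X/6-311+G(d,p), 16.2 kcal/mol at ωB97X-D/def2-SVP and 16.2 kcal/mol at ωB97M-V/def2-TZVP.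

Where does the climb come from? The calculation splits it into what each partner pays to take up its shape and what the two get back from each other: the 18.7 kcal/mol of electronic energy to distort partner A, the 7.7 kcal/mol of electronic energy to distort partner B and the electronic interaction energy of -13.3 kcal/mol between them add up to the barrier of 13.1 kcal/mol in electronic energy above the separated molecules at B3LYP-D3(BJ)/def2-SVP in the gas phase.

That leaves the guesses, one at a time. On the height of the climb, the blind forecast of 17.0 kcal/mol for the barrier in electronic energy above the separated molecules at ωB97M-V/def2-TZVP//B3LYP-D3(BJ)/def2-SVP in the gas phase came out 0.8 kcal/mol too high, which counts as a hit. On the carbon-carbon contact, the blind forecast of 2.22 Å for C6-C7 at the transition state came out 0.02 Å too short, which counts as a hit. On the nitrogen-carbon contact, the forecast of 2.52 Å for N2-C8 came out 0.26 Å too long. On the place of the saddle point along the path, the blind forecast that the transition state would be early holds: the transition state is early.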